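Which bonds have to be made in `C[N:1]=[N+:3]=[N-:7].COc1cccc([C:8]#[CH:2])c1>>COc1cccc(-[c:8]2[n:7][n:3][n:1](C)[cH:2]2)c1`? Two: N1-C2 and N7-C8. N1 is the nitrogen that carries the methyl group, and N7 stands at the open end of the nitrogen chain. C2 is the alkyne carbon that bears hydrogen, and C8 is the alkyne carbon that bears the aryl ring with its methoxy group.

Does any link between atoms have to break? As drawn, none does. N1, N3 and N7 stay linked in a chain, and C2 stays joined to C8. In the product these five atoms make up a five-membered ring.

The step drawn here, read from left to right, is a 1,3-dipolar cycloaddition of an azide to an alkyne.

On what structures do the energies stand? The saddle point and the minima on both sides were optimised at B3LYP-D3(BJ)/def2-SVP in the gas phase, and at the saddle point the reacting atoms form a ring of five atoms. Every other level here is a single point on those geometries.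

How high is the saddle point at the level of its own optimisation? For all that comes, energies are given in electronic energy at B3LYP-D3(BJ)/def2-SVP in the gas phase, unless something else is named, and a barrier is counted from the separated molecules. The calculation gives the step a barrier above the separated molecules, in electronic energy at B3LYP-D3(BJ)/def2-SVP in the gas phase that comes to 14.9 kcal/mol.

What comes out when only the basis set is changed? On those geometries the step has a barrier above the separated molecules, in electronic energy at B3LYP-D3(BJ)/def2-TZVP//B3LYP-D3(BJ)/def2-SVP in the gas phase that comes to 18.8 kcal/mol.

And with a different functional and a different basis set at once? On the same geometries the step comes out with a barrier above the separated molecules, in electronic energy at ωB97X-D/6-311+G(d,p)//B3LYP-D3(BJ)/def2-SVP in the gas phase that comes to 20.6 kcal/mol.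

What do the two ends of the step look like at these levels? The optimised structures have a reaction energy between the separate, relaxed molecules of the two sides, in electronic energy at B3LYP-D3(BJ)/def2-SVP in the gas phase that comes to -76.5 kcal/mol. Beside it stands a reaction energy between the separate, relaxed molecules of the two sides, in electronic energy at B3LYP-D3(BJ)/def2-TZVP//B3LYP-D3(BJ)/def2-SVP in the gas phase that comes to -68.1 kcal/mol. On the same geometries there remains a reaction energy between the separate, relaxed molecules of the two sides, in electronic energy at ωB97X-D/6-311+G(d,p)//B3LYP-D3(BJ)/def2-SVP in the gas phase that comes to -77.2 kcal/mol.

How far does each of these barriers stand from the number at the geometry's own level? Taking the levels in the same order, in electronic energy in the gas phase, the change from B3LYP-D3(BJ)/def2-SVP to B3LYP-D3(BJ)/def2-TZVP//B3LYP-D3(BJ)/def2-SVP raises the barrier, counted from the separated molecules, by 3.9 kcal/mol. For the remaining level, in electronic energy in the gas phase, the change from B3LYP-D3(BJ)/def2-SVP to ωB97X-D/6-311+G(d,p)//B3LYP-D3(BJ)/def2-SVP raises the barrier, counted from the separated molecules, by 5.7 kcal/mol.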